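Two new bonds have to be made in `CO[c:7]1[cH:1][cH:8]o[cH:9]1.Fc1cc(F)cc(C[CH:5]=[O:4])c1>>CO[C:7]1=[CH:1][C@@H:8]2O[C@H:9]1[O:4][C@@H:5]2Cc1cc(F)cc(F)c1`: C8-C5 and C9-O4, and the drawing breaks none outright. As drawn, from left to right, this step is a hetero-Diels-Alder reaction of a diene with a heterodienophile.

Reading the labels: C8 and C9 are the two ring carbons joined to the ring oxygen, C7 carries the methoxy group, and C1 is the ring carbon between C7 and C8. C5 is the aldehyde carbon and O4 its oxygen; a methylene links C5 to the difluorophenyl ring. Across the step C5-O4 drops to a single bond, as do C8-C1 and C7-C9, and C1-C7 rises to a double bond. In the product the ring oxygen still joins C8 and C9, now across a six-membered ring of C8, C1, C7, C9, O4 and C5. At the saddle point the reacting atoms form a ring of six atoms, and this saddle point is the endo one.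

That saddle point and the minima on both sides were optimised at B3LYP-D3(BJ)/def2-SVP in the gas phase; every other level in these notes is a single point on those geometries. How high is the barrier at the geometry's own level, and what is the reaction energy? What do the other levels give for this saddle point, and how far does each barrier stand from the first one? Unless the sentence names something else, read every energy as electronic energy at B3LYP-D3(BJ)/def2-SVP in the gas phase and every barrier as measured from the separated molecules.

The calculation gives a 17.9 kcal/mol barrier above the separated molecules, in electronic energy at B3LYP-D3(BJ)/def2-SVP in the gas phase as my starting number. Next to it goes a reaction energy of -2.8 kcal/mol between the separate, relaxed molecules of the two sides, in electronic energy at B3LYP-D3(BJ)/def2-SVP in the gas phase.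

Now one change at a time, where that works. Keep the basis set and switch the dispersion term off: here the computed value is a 29.5 kcal/mol barrier above the separated molecules, in electronic energy at B3LYP/def2-SVP//B3LYP-D3(BJ)/def2-SVP in the gas phase. Its partner is a reaction energy of 8.4 kcal/mol between the separate, relaxed molecules of the two sides, in electronic energy at B3LYP/def2-SVP//B3LYP-D3(BJ)/def2-SVP in the gas phase. At B3LYP-D3(BJ)/def2-SVP, in electronic energy, the D3(BJ) dispersion term lowers the barrier, counted from the separated molecules, by 11.6 kcal/mol.

Swapping the basis set on that level brings a 28.1 kcal/mol barrier above the separated molecules, in electronic energy at B3LYP/6-31G(d)//B3LYP-D3(BJ)/def2-SVP in the gas phase. With it comes a reaction energy of 5.9 kcal/mol between the separate, relaxed molecules of the two sides, in electronic energy at B3LYP/6-31G(d)//B3LYP-D3(BJ)/def2-SVP in the gas phase. With B3LYP-D3(BJ)/def2-SVP as the reference, B3LYP/6-31G(d)//B3LYP-D3(BJ)/def2-SVP gives a barrier, counted from the separated molecules, that is 10.2 kcal/mol higher, in electronic energy in the gas phase.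

Then a level that changes functional and basis set at once, with the dispersion term back on, gives an 18.7 kcal/mol barrier above the separated molecules, in electronic energy at PBE0-D3(BJ)/def2-TZVP//B3LYP-D3(BJ)/def2-SVP in the gas phase. For the two sides of the step I note a reaction energy of -7.0 kcal/mol between the separate, relaxed molecules of the two sides, in electronic energy at PBE0-D3(BJ)/def2-TZVP//B3LYP-D3(BJ)/def2-SVP in the gas phase. With B3LYP-D3(BJ)/def2-SVP as the reference, PBE0-D3(BJ)/def2-TZVP//B3LYP-D3(BJ)/def2-SVP moves the barrier, counted from the separated molecules, by no more than 0.8 kcal/mol, in electronic energy in the gas phase: the two values count as about the same.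

Last comes another functional on the original basis set, which gives a 19.9 kcal/mol barrier above the separated molecules, in electronic energy at ωB97X-D/def2-SVP//B3LYP-D3(BJ)/def2-SVP in the gas phase. The matching entry is a reaction energy of -7.3 kcal/mol between the separate, relaxed molecules of the two sides, in electronic energy at ωB97X-D/def2-SVP//B3LYP-D3(BJ)/def2-SVP in the gas phase. With B3LYP-D3(BJ)/def2-SVP as the reference, ωB97X-D/def2-SVP//B3LYP-D3(BJ)/def2-SVP gives a barrier, counted from the separated molecules, that is 2.0 kcal/mol higher, in electronic energy in the gas phase.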